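A: The forecaster saw the structures, the bonds that change, the level and the medium, and it saw no number of the calculation. The step as drawn is `COc1ccc(/[CH:2]=[CH:9]\[CH2:4][O:8][C:5](C(F)(F)F)=[NH:3])cc1>>COc1ccc([C@H:2]([CH:9]=[CH2:4])[NH:3][C:5](C(F)(F)F)=[O:8])cc1`.

B: What kind of step is that?

A: The step drawn here, read from left to right, is a [3,3]-sigmatropic rearrangement of an allylic imidate to an amide (the Overman type).

B: Read the atoms off the drawing.

A: C2 carries the aryl ring with its methoxy group, and C5 carries the trifluoromethyl group. The alkene C9-C2 is drawn cis. N3-C2 forms and O8-C4 breaks. C4-C9 rises to a double bond and C9-C2 drops to a single bond. C5-O8 rises to a double bond and N3-C5 drops to a single bond.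

B: What did the forecaster reason from that?

A: The forecaster reasoned that the methoxy-bearing aryl group would stabilise positive charge at C2. It expected the trifluoromethyl group to make the imidate oxygen a good leaving fragment.

B: And for the lengths?

A: It expected O8-C4 to be stretched at the saddle point and N3-C2 to be still long and weakly formed. The forecaster guessed a forming N3-C2 distance somewhat longer than the breaking O8-C4 distance.

B: And the position of the saddle point along the path?

A: The forecaster argued that forming an amide carbonyl from an imidate would release energy and keep the saddle point from being late. It concluded that bond breaking ahead of bond forming would make the saddle point central.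

B: The barrier?

A: The aryl group on C2 should lower the cost. The forecaster thought the cis alkene would add some of it back.

B: Begin with the saddle point itself.

A: The optimised structure has a single imaginary frequency of 310i cm-1, and its reacting atoms form a ring of six atoms in the chair shape.

B: What happens at the bond that breaks?

A: The computed path holds O8-C4 at 1.46 Å at the reactant end of the path and O8-C4 at 2.12 Å at the transition state. The forecast of 2.05 Å for O8-C4 was 0.07 Å too short, which counts as a hit.

B: And the bond that forms?

A: Here the structures give N3-C2 at 1.46 Å at the product end of the path and N3-C2 at 2.33 Å at the transition state. The forecast of 2.35 Å for N3-C2 was 0.02 Å too long, which counts as a hit.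

B: How far has each of them come in bond order?

A: Charges are IAO charges and bond orders are Wiberg bond orders in the IAO basis, at B3LYP-D3(BJ)/def2-SVP. The saddle point carries an N3-C2 bond order of 0.24 at the transition state and an O8-C4 bond order of 0.27. N3-C2 has covered 25% of the way to its product bond order, and O8-C4 has covered 69% of the way to its product bond order. The two forming and breaking bonds have made 47% of their change in bond order on average. The blind forecast that the transition state would be central holds: this is a central transition state.

B: In what order do they move?

A: Along the path N3-C2 lags behind O8-C4, and along the path the bonds change in one stage.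

B: What of the bonds that shift in order around them?

A: The same structure has a C5-O8 bond order of 1.43 at the transition state and a C4-C9 bond order of 1.52. Its other pair shows an N3-C5 bond order of 1.54 and a C9-C2 bond order of 1.40.

B: Does the imaginary mode carry both of the main bonds?

A: N3-C2 makes up 44% of the stretching of the two forming and breaking bonds in the imaginary mode, and O8-C4 makes up 56% of the stretching of the two forming and breaking bonds in the imaginary mode.

B: Now the energies.

A: What follows is electronic energy at ωB97M-V/def2-TZVP on geometries from B3LYP-D3(BJ)/def2-SVP in the gas phase wherever nothing else is named, with each barrier counted from the reactant at its lowest located minimum. Across the whole step the calculation has a reaction energy of -17.0 kcal/mol in electronic energy between the separate, relaxed molecules of the two sides at ωB97M-V/def2-TZVP//B3LYP-D3(BJ)/def2-SVP in the gas phase.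

B: How high is the barrier?

A: Keeping the structures of the saddle point and of the minima on both sides as B3LYP-D3(BJ)/def2-SVP gave them, the barrier in electronic energy above the reactant at its lowest located minimum in the gas phase is 31.0 kcal/mol at B3LYP-D3(BJ)/def2-SVP, 32.5 kcal/mol at PBE0-D3(BJ)/def2-TZVP, 38.9 kcal/mol at ωB97X-D/def2-SVP, 35.6 kcal/mol at ωB97X-D/def2-TZVP and 35.9 kcal/mol at ωB97M-V/def2-TZVP. The blind forecast of 24.5 kcal/mol for the barrier in electronic energy above the reactant at its lowest located minimum at ωB97M-V/def2-TZVP//B3LYP-D3(BJ)/def2-SVP in the gas phase was 11.4 kcal/mol too low.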